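What changes, atom by atom, when this alpha-diazoimine closes to a ring, and how high is the barrier of the step?

Start with the groups on the reacting atoms, read from the drawing: `COC(=O)[C:8](/[CH:7]=[N:3]/C1CC1)=[N+:1]=[N-:6]>>COC(=O)[c:8]1[cH:7][n:3](C2CC2)[n:6][n:1]1`.

As drawn, from left to right, this step is a ring closure of an alpha-diazoimine to a 1,2,3-triazole.

Take the reactant atom by atom. C8 carries the methyl ester group and is bonded to C7 and to N1 of the diazo group. N1 bears a formal positive charge, and the terminal atom N6 bears a formal negative charge. C7 carries one hydrogen and stands in a double bond to the imine nitrogen N3, which carries a cyclopropyl group. The open chain runs from N6 through N1, C8 and C7 to N3, with N6 and N3 as its two ends.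

The new bond N3-N6 forms and closes the ring. N3-C7 and N1-C8 drop to single bonds, and C7-C8 rises to a double bond. The ring of the product has five atoms, and the product as drawn carries no formal charges.

Barriers are heights above the reactant at its lowest located minimum; nothing was optimised in a solvent model: the gas-phase geometries are kept, and the energy in such a model is computed on them as they are; the level is B3LYP-D3(BJ)/def2-SVP throughout, and the kind of energy is electronic.

This step has a barrier of 7.6 kcal/mol in a conductor-like polarizable continuum model of acetonitrile and one of 7.0 kcal/mol in the SMD (solvation model based on density) continuum model of acetonitrile: a change of -0.6 kcal/mol.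

Across the 92 steps counted in this class, eight of ten shifts lie from -0.7 kcal/mol to -0.4 kcal/mol, around a median of -0.6 kcal/mol; this step is one of the counted; it lies within that span.

With a further step of the class in view, take 0.6 kcal/mol off the value in the conductor-like model of acetonitrile, and the result estimates that step's barrier in the SMD model of acetonitrile; the margin that goes with the estimate is 0.2 kcal/mol, the farthest that the span runs from its median; the margin tells how well the one model's barrier can stand in for the other's, nothing on either model's accuracy.

Put to this step, the rule gives 7.6 kcal/mol less 0.6 kcal/mol, or 7.0 kcal/mol: to the tenth the barrier computed in the SMD model of acetonitrile; the barrier in the conductor-like model of acetonitrile, left as it is, lies 0.6 kcal/mol from the value computed in the SMD model of acetonitrile.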